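Which bonds have to be broken and made here, label by label? You read them off the reaction as drawn: `N#Cc1ccc([C@:2]23O[C@H:7]([CH:5]=[CH:9]2)[C:6](C(F)(F)F)=[C:3]3C(F)(F)F)cc1>>N#Cc1ccc(-[c:2]2o[cH:7][c:6](C(F)(F)F)[c:3]2C(F)(F)F)cc1.[CH:9]#[CH:5]`. As drawn, from left to right, this step is a retro-Diels-Alder loss of an alkyne from a 7-oxanorbornadiene to a furan.

What do you have in the reactant? It is a bicycle with C2 and C7 as its bridgeheads, and three links join these two atoms. One link is the ring oxygen. The second runs from C2 through C9 and C5 to C7, with C5-C9 drawn as a double bond. The third runs from C2 through C3 and C6 to C7, with C3-C6 also drawn as a double bond.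

What sits on these atoms? C2 carries a para-cyanophenyl group and C7 carries a hydrogen. C3 and C6 each carry a trifluoromethyl group, and C5 and C9 each carry one hydrogen.

Now, what has to change? Two bonds break, C2-C9 and C7-C5, and no bond forms between atoms that were apart in the reactant. Those two breaks cut the six-membered carbon ring through C2, C3, C6, C7, C5 and C9 in two places, and the one molecule becomes two. C5 and C9 come away as `[CH:9]#[CH:5]`, and C5-C9 rises to a triple bond. What stays behind? The oxygen, C2, C3, C6 and C7 now form the five-membered ring of `N#Cc1ccc(-[c:2]2o[cH:7][c:6](C(F)(F)F)[c:3]2C(F)(F)F)cc1`. Written with alternating bonds, this ring has C2-C3 and C6-C7 as double bonds and C3-C6 as a single bond. C2 and C7, with four neighbours each in the reactant, now have three, and every atom keeps the group it carried.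

Gas phase, electronic energies, barriers from the reactant at its lowest located minimum; the geometries come from B3LYP-D3(BJ)/def2-SVP. From M06-2X/def2-TZVP to ωB97M-V/def2-TZVP this step's barrier goes from 36.3 kcal/mol to 40.7 kcal/mol: by +4.4 kcal/mol. Eight of ten of the 153 steps of its class computed alike show a move between +3.4 kcal/mol and +4.3 kcal/mol, with a median of +3.8 kcal/mol: this step lies over the upper end of that span. The barrier at M06-2X/def2-TZVP with the class's median added came within 0.5 kcal/mol of the barrier at ωB97M-V/def2-TZVP in eight of ten or more of these steps: allow for as much on a next step of the class. For this step the sum did not come within the allowance: 40.1 kcal/mol, 0.6 kcal/mol from its barrier at ωB97M-V/def2-TZVP.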